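Start with the drawings. Both reactions use the same partner, `CC/[CH:8]=[N+:6](/C)[CH2-:5]`: C8 carries an ethyl group and a hydrogen, C5 is a bare methylene end, and N6 between them carries a methyl group. The alkyne `COC(=O)C[C:1]#[CH:4]` has a plain hydrogen on its end carbon C4, and C1 carries the (methoxycarbonyl)methyl group. The alkyne `C1COC([C:1]#[CH:4])O1` has the same end carbon C4, and C1 carries the 1,3-dioxolan-2-yl group. The reaction as drawn, `CC/[CH:8]=[N+:6](/C)[CH2-:5].COC(=O)C[C:1]#[CH:4]>>CC[C@@H:8]1[N:6](C)[CH2:5][C:1](CC(=O)OC)=[CH:4]1`, forms C8-C4 and C5-C1, turns the C8-N6 double bond into a single bond and leaves a ring of five atoms with a double bond between C1 and C4.

The one change sits on C1, an atom that gains a bond. In the (methoxycarbonyl)methyl member a methylene stands between C1 and the ester carbonyl. In the 1,3-dioxolan-2-yl member a ring carbon bearing two oxygens is bonded straight to C1.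

The forecaster reasoned that neither group was conjugated with the triple bond. It expected the ester to act only by a weak pull through two bonds. The forecaster thought the acetal carbon would pull through one bond and lower the alkyne's empty orbital a little more. It reasoned that the ester might offset part of this by placing its carbonyl oxygen near the nitrogen. The forecaster concluded that the two barriers would be effectively the same, and it guessed a figure for the gap.

For the numbers that follow, the level is ωB97M-V/def2-TZVP//B3LYP-D3(BJ)/def2-SVP in the gas phase, the energies are given in electronic energy and a barrier is counted from the complex of the two partners, unless something else is named. On the two barriers: the blind forecast that the two barriers would come out about the same does not hold: the barrier in electronic energy above the complex of the two partners at ωB97M-V/def2-TZVP//B3LYP-D3(BJ)/def2-SVP in the gas phase for the 1,3-dioxolan-2-yl member, 2.8 kcal/mol, is lower than that for the (methoxycarbonyl)methyl member, 5.3 kcal/mol. The blind forecast of 0.7 kcal/mol for the gap between the two barriers in electronic energy above the complex of the two partners at ωB97M-V/def2-TZVP//B3LYP-D3(BJ)/def2-SVP in the gas phase came out 1.8 kcal/mol too small. Read from one member to the other, the barrier in electronic energy above the complex of the two partners at ωB97M-V/def2-TZVP//B3LYP-D3(BJ)/def2-SVP in the gas phase of the 1,3-dioxolan-2-yl member lies 2.5 kcal/mol below that of the (methoxycarbonyl)methyl member.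

Now the transition state of each member, where the reacting atoms form a ring of five atoms. The charges are IAO charges and the bond orders are of Wiberg's kind, in the IAO basis, at B3LYP-D3(BJ)/def2-SVP. The changed group stands on C1. The bonds to ask about are C5-C1, then C8-C4. C8-C4 and C5-C1 are about equally far along at the transition state of the (methoxycarbonyl)methyl member. For the other alkyne, C8-C4 and C5-C1 are about equally far along at the transition state of the 1,3-dioxolan-2-yl member. The transition state is early in both members. The two members are about the same in the mean share of their change in bond order that the two forming bonds have made, the charge on C5, the charge on C4 and the synchronicity, all at the transition state.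

The atom that carries the group comes next: the charge on C1 at the transition state of the (methoxycarbonyl)methyl member, -0.07 e, is more positive than that at the transition state of the 1,3-dioxolan-2-yl member, -0.11 e. At the partner's ethyl end the calculation has C8 with a charge of -0.12 e at the transition state of the (methoxycarbonyl)methyl member and C8 with a charge of -0.14 e at the transition state of the 1,3-dioxolan-2-yl member.

Where the step ends, the reaction energy in electronic energy between the minima at the two ends of the path at ωB97M-V/def2-TZVP//B3LYP-D3(BJ)/def2-SVP in the gas phase for the (methoxycarbonyl)methyl member, -81.3 kcal/mol, is higher than that for the 1,3-dioxolan-2-yl member, -84.9 kcal/mol. The method behind the geometries gives the two members a barrier of 4.1 kcal/mol in electronic energy above the complex of the two partners at B3LYP-D3(BJ)/def2-SVP in the gas phase for the (methoxycarbonyl)methyl member and a barrier of 2.1 kcal/mol in electronic energy above the complex of the two partners at B3LYP-D3(BJ)/def2-SVP in the gas phase for the 1,3-dioxolan-2-yl member.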